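`CC(=O)[C:7](C)=[N+:8]=[N-:6].[CH:4]#[CH:3]>>CC(=O)[C@@:7]1(C)[N:8]=[N:6][CH:3]=[CH:4]1`

`C[C:7](c1ccccc1)=[N+:8]=[N-:6].[CH:4]#[CH:3]>>C[C@:7]1(c2ccccc2)[N:8]=[N:6][CH:3]=[CH:4]1`

Read from left to right, both reactions drawn here are of one class: each is a 1,3-dipolar cycloaddition of a diazo compound to an alkyne.

The acetyl member and the phenyl member share the same alkyne, plain acetylene, in which C3 and C4 each carry one hydrogen. Both also share a diazo carbon, C7, which holds a methyl group and is joined to the central nitrogen N8, with N6 at the end of the chain. As drawn, N8 has the formal plus charge and N6 the formal minus charge. In both reactions two bonds form, C7-C4 and N6-C3, and no bond breaks outright. C7-N8 drops to a single bond, and C4-C3 drops to a double bond. The one group that is changed is the second substituent on C7: an acetyl group, joined through its carbonyl carbon, in the acetyl member, and a phenyl ring, joined through a ring carbon, in the phenyl member. That group sits directly on C7, an atom that gains a bond. Each product is a neutral five-membered ring made of C7, N8, N6, C3 and C4, with double bonds between N8 and N6 and between C3 and C4. C7 is now a ring carbon with four single bonds: to N8, to C4, to the methyl group and to the changed group.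

Both kinds of energy are computed on one set of geometries, optimised at B3LYP-D3(BJ)/def2-SVP, with the harmonic frequencies from there; at 1.0 kcal/mol or less a gap counts as too close to call; all barriers here come from one level, B3LYP-D3(BJ)/def2-SVP, in the gas phase; the two barriers have the same kind of zero: the separated molecules; for the free energies every molecule counts as an ideal gas at 1 atm and 298.15 K; at the saddle point the two molecules move as one: of two molecules' translation and rotation only one molecule's is left, and the free energy counts that loss where the electronic energy does not.

In electronic energy, the acetyl member has a barrier of 12.8 kcal/mol and the phenyl member one of 11.6 kcal/mol: the two lie 1.2 kcal/mol apart, and the phenyl member has the lower barrier.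

In free energy the barrier is 24.5 kcal/mol for the acetyl member and 22.8 kcal/mol for the phenyl member; the phenyl member's is the lower by 1.7 kcal/mol.

Going from electronic energy to free energy, the barrier of the acetyl member moves by +11.7 kcal/mol, that of the phenyl member by +11.2 kcal/mol; with its sign, as the phenyl member's barrier less the acetyl member's, the gap reads -1.2 kcal/mol and then -1.7 kcal/mol: a move of 0.5 kcal/mol.

Among 407 counted pairs that 380 reactions of the class form, the sizes of the moves have these medians: 12.9 kcal/mol for a barrier, 0.6 kcal/mol for a gap; for eight of ten gaps the move is 1.1 kcal/mol or less; of the 282 pairs whose gap is called in electronic energy, the order in free energy is the same in 237, the reverse in 1 and too close to call in 44; this pair is among those counted.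

Turning to a further pair of the class, the gap in electronic energy carries over to free energy as it is, within 1.1 kcal/mol in eight cases of ten; a barrier by itself moves by 12.9 kcal/mol in the median, at least twice as far as a gap (0.6 kcal/mol); what is counted is what the change of the kind of energy does to a pair's gap, not the error of the harmonic treatment.

For this pair the gap's move is 0.5 kcal/mol: within the 1.1 kcal/mol that covers eight cases of ten; the phenyl member has the lower barrier in electronic energy and in free energy alike: the order holds.

How often such an estimate holds was counted on some computed cases of the class; for further cases it may hold less often.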